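`CCOC(=O)C[C@:8]1([O:4]CC)[N:2]=[N:9]1`

Two bonds have to break, C8-N2 and C8-N9, in `CCOC(=O)C[C@:8]1([O:4]CC)[N:2]=[N:9]1>>CCOC(=O)C[C:8][O:4]CC.[N:2]#[N:9]`. As drawn, from left to right, this step is a loss of dinitrogen from a diazirine to a carbene.

Does any bond have to be made between atoms that are apart in the reactant? None is drawn.

What is the reactant? It is `CCOC(=O)C[C:8]1([O:4]CC)[N:2]=[N:9]1`, a three-membered ring of C8, N2 and N9 with a double bond between the two nitrogens. Each nitrogen is bonded to C8 and to its ring partner, and carries no other group.

What sits at C8 beyond the ring? One substituent is the ethoxy group, attached through O4. The other is a methylene carbon that carries an ethyl ester group. C8 has no hydrogen.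

What leaves? N2 and N9 depart as one molecule, `N#N`, and the bond between them, double in the ring, is triple there.

What remains at the carbon? The carbene `CC[O:4][C:8]CC(=O)OCC` remains, in which C8 is bonded to two atoms alone, O4 and the methylene carbon.

All barriers rest on electronic energies from B3LYP-D3(BJ)/def2-SVP; a solvent model enters by single points alone, on the geometries optimised in the gas phase; as its zero a barrier has the reactant at its lowest located minimum.

For this step a barrier of 27.0 kcal/mol in a conductor-like polarizable continuum model of acetonitrile stands beside one of 27.1 kcal/mol in the SMD (solvation model based on density) continuum model of acetonitrile, and the shift is +0.1 kcal/mol.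

Taking the 105 counted steps of the class together, the shifts centre on a median of +0.6 kcal/mol, with eight of ten inside +0.1 kcal/mol to +1.0 kcal/mol; this step belongs to those counted and lies at the lower edge of that span.

Should a further step of the class come up, to get the barrier in the SMD model of acetonitrile, add 0.6 kcal/mol to the one in the conductor-like model of acetonitrile; the margin on that is 0.5 kcal/mol, the span's greatest distance from the median; the margin is on the shift alone, not on how true either model is; with 0.5 kcal/mol of margin on 0.6 kcal/mol, eight cases of ten share the sign of the shift, while its size runs from +0.1 kcal/mol to +1.0 kcal/mol.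

Carried out on this step, the rule gives 27.0 kcal/mol plus 0.6 kcal/mol, that is 27.6 kcal/mol; computed in the SMD model of acetonitrile, the barrier is 27.1 kcal/mol; the two lie 0.5 kcal/mol apart, inside the margin; with nothing added the gap would be 0.1 kcal/mol: on this step the rule does worse than leaving the barrier as it is.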